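`C[c:4]1[n:8][n:7][n:6](-c2ccc(-c3c(F)c(F)c(F)c(F)c3F)cc2)[n:1]1`

I start with what is drawn. The ring has five atoms: C4, N1, N6, N7 and N8. C4 carries a methyl group. N6 carries a para-substituted phenyl ring, and its substituent is a pentafluorophenyl group. N1, N7 and N8 carry no group at all. I write the step out: `C[c:4]1[n:8][n:7][n:6](-c2ccc(-c3c(F)c(F)c(F)c(F)c3F)cc2)[n:1]1>>C[C:4]#[N+:1][N-:6]c1ccc(-c2c(F)c(F)c(F)c(F)c2F)cc1.[N:8]#[N:7]`. The step drawn here, read from left to right, is a loss of dinitrogen from a 2,5-disubstituted tetrazole to a nitrile imine.

Now I read the changes. C4-N8 breaks. N6-N7 breaks. N7 and N8 leave as dinitrogen, and N7-N8 is drawn there as a triple bond. C4, N1 and N6 stay together as one chain. C4-N1 is drawn as a triple bond in that chain. N1 carries the positive formal charge and N6 the negative one. The methyl group stays on C4, and the aryl group stays on N6.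

How hard should this be? I take the forecaster's line first. The forecaster reasoned that an aromatic ring had to open. It reasoned that two ring bonds had to break on the way to a reactive dipole. The forecaster thought that this cost would set the barrier. The forecaster reasoned that the stability of dinitrogen would repay part of that cost. The step should still end uphill in electronic energy. The methyl group should help the carbon end of the dipole slightly. The forecaster reasoned that the pentafluorophenyl group would delocalize the charge on N6. That group should ease both the barrier and the reaction energy.

Now I need numbers. I commit to one convention: energies are given in electronic energy at ωB97M-V/def2-TZVP//B3LYP-D3(BJ)/def2-SVP in the gas phase, unless something else is named, and a barrier is counted from the minimum at the reactant end of the path. The calculation finds a barrier in electronic energy above the minimum at the reactant end of the path at ωB97M-V/def2-TZVP//B3LYP-D3(BJ)/def2-SVP in the gas phase that comes to 45.8 kcal/mol. The blind forecast of 41.0 kcal/mol for the barrier in electronic energy above the minimum at the reactant end of the path at ωB97M-V/def2-TZVP//B3LYP-D3(BJ)/def2-SVP in the gas phase was 4.8 kcal/mol too low.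

That number is the bare electronic energy. I add the terms one at a time and keep the same saddle point. Zero-point energy goes in first, and I get a barrier in electronic energy with zero-point energy above the minimum at the reactant end of the path at ωB97M-V/def2-TZVP//B3LYP-D3(BJ)/def2-SVP in the gas phase that comes to 42.2 kcal/mol. Next I take the enthalpy of activation. It is the heat taken up at constant pressure on the way to the saddle point. With that definition I get a barrier in enthalpy above the minimum at the reactant end of the path at ωB97M-V/def2-TZVP//B3LYP-D3(BJ)/def2-SVP in the gas phase that comes to 42.8 kcal/mol. Harmonic free energy comes next, and I note a barrier in free energy (harmonic, 1 atm) above the minimum at the reactant end of the path at ωB97M-V/def2-TZVP//B3LYP-D3(BJ)/def2-SVP in the gas phase that comes to 41.7 kcal/mol. Grimme's treatment of the low modes is my next stop, with a barrier in free energy (low modes after Grimme, 1 atm) above the minimum at the reactant end of the path at ωB97M-V/def2-TZVP//B3LYP-D3(BJ)/def2-SVP in the gas phase that comes to 41.7 kcal/mol. The standard state is the last switch, and I write down a barrier in free energy (low modes after Grimme, 1 M) above the minimum at the reactant end of the path at ωB97M-V/def2-TZVP//B3LYP-D3(BJ)/def2-SVP in the gas phase that comes to 41.7 kcal/mol.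

I leave the saddle point now. Where does the step lead? I stay with electronic energy for the two minima. The first figure is a reaction energy in electronic energy between the minima at the two ends of the path at B3LYP-D3(BJ)/def2-SVP in the gas phase that comes to 17.2 kcal/mol. The second figure is a reaction energy in electronic energy between the minima at the two ends of the path at ωB97M-V/def2-TZVP//B3LYP-D3(BJ)/def2-SVP in the gas phase that comes to 18.9 kcal/mol. The blind forecast of 17.0 kcal/mol for the reaction energy in electronic energy between the minima at the two ends of the path at ωB97M-V/def2-TZVP//B3LYP-D3(BJ)/def2-SVP in the gas phase was 1.9 kcal/mol too low, which counts as a hit.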